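Groups at the reacting atoms, as drawn in `C[C@H:5]1[CH:3]=[C:7](c2ccccc2F)[CH2:6][C:8]1=[O:1]>>C/[CH:5]=[CH:3]\[C:7](c1ccccc1F)=[CH2:6].[C-:8]#[O+:1]`: the carbonyl carbon C8, double-bonded to O1, has C5 and C6 as its ring neighbours; C5 is a stereocentre carrying a methyl group and one hydrogen, and C6 is a methylene. The step drawn here, read from left to right, is a cheletropic loss of carbon monoxide from a cyclic ketone to a diene. The ketone is a five-membered ring with one carbon-carbon double bond. That double bond joins C3 and C7, and C7 carries an ortho-fluorophenyl group. C5-C8 breaks and C6-C8 breaks, and C8 leaves with O1 as carbon monoxide, `[C-:8]#[O+:1]`, drawn with a triple bond between them, a formal minus on C8 and a formal plus on O1. In the open chain that remains, C5-C3 rises to a double bond, C7-C6 rises to a double bond, and C3-C7 drops to a single bond. The diene `[CH2:6]=[C:7](/[CH:3]=[CH:5]\C)c1ccccc1F` ends in the methyl group on C5 at one end and in C6, now a terminal methylene, at the other. Across the double bond between C5 and C3, the methyl group and C7 stand cis, and C5 is no longer a stereocentre. All barriers rest on electronic energies from B3LYP-D3(BJ)/def2-SVP; as its zero a barrier has the reactant at its lowest located minimum; every structure stays as optimised in the gas phase; a solvent model changes the energy alone. This step has a barrier of 59.1 kcal/mol in the gas phase and one of 60.8 kcal/mol in a conductor-like polarizable continuum model of acetonitrile, a shift of +1.7 kcal/mol with the change of medium. Across the 453 steps counted in this class, the same change of medium shifts the barrier by +1.9 kcal/mol in the median, and by +1.0 kcal/mol to +2.4 kcal/mol in eight of ten; this step is one of the counted; it lies within that span. Should a further step of the class come up, the barrier in the conductor-like model of acetonitrile is estimated as the one in the gas phase plus 1.9 kcal/mol; the margin on that is 0.9 kcal/mol (so far does the span reach from its median); that margin is on the change of medium alone. On the present step 59.1 kcal/mol plus 1.9 kcal/mol comes out at 61.0 kcal/mol; the barrier computed in the conductor-like model of acetonitrile is 60.8 kcal/mol; the gap, 0.2 kcal/mol, lies inside the margin; the barrier in the gas phase, left as it is, lies 1.7 kcal/mol from the value computed in the conductor-like model of acetonitrile.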